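The first thought on seeing these structures was of a cation, an anion and an alcohol: `O=C1c2cc(-c3ccccc3)n([C@@H](C(=O)OCC)C[OH:5])c2CC(C)(C1)C.c1c[n+:3](ccc1N(C)C)[C:4](=O)C.CC(C)C(=O)[O-:7]>>O(CC)C([C@@H](C[O:5][C:4](C)=O)n1c(-c2ccccc2)cc2C(=O)CC(C)(Cc12)C)=O.[OH:7]C(=O)C(C)C.c1cc(N(C)C)cc[n:3]1`

The drawing shows an acyl transfer from an acyl pyridinium ion to an alcohol, with a carboxylate taking the proton.

The forecaster had the structures, the bonds that change, the method and the questions, but no number.

How high should the barrier be? The forecaster pictured the isobutyrate as a general base. It expected the reactants to form a tight ion pair. The carboxylate should be held there by Coulomb attraction near the pyridinium ring. The forecaster reasoned that the acetyl carbon should be highly electrophilic because its leaving group would be a neutral, stabilised pyridine. The forecaster argued that attack should cost the carboxylate part of its favourable contact with the cation. It also expected the carboxylate to have to pull on a proton less acidic than the acid that would form. The forecaster inferred a figure for the barrier from these opposing points.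

What should become of C4-N3 at the saddle? The forecaster expected no persistent tetrahedral intermediate and a single concerted event near the addition region. It reasoned that the para amino group should stabilise the pyridinium and strengthen C4-N3. The forecaster argued that developing oxyanion character at the acetyl group should push out the pyridine. It expected C4-N3 to be clearly stretched but not fully broken.

What should the proton do? The forecaster reasoned that deprotonation should be what makes O5 nucleophilic enough to bond to C4. It expected the proton to be well advanced, with H5 nearly shared between O5 and O7.

Now the calculation. The origin of both geometries and energies is OrbMol v2, which is a neural network potential. The potential approximates ωB97M-V with def2-TZVPD. A small network taught on like steps at the potential's target DFT level adjusted the electronic energies and left the geometries unchanged. The scale is gas-phase electronic energy, from the minimum on the reactant side; at the reactant end the molecules form one complex.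

What does the energy of the step look like? For the step as a whole there stands an energy of reaction of -14.5 kcal/mol between the minima at either end, with the products together as one complex. The computation shows an activation barrier of 10.8 kcal/mol. The blind forecast of 8.0 kcal/mol for the barrier lay 2.8 kcal/mol too low. One arrangement and conformer of the partners was followed, and a lower one may exist.

How does the bond to the pyridine nitrogen look? Wiberg bond orders come from GFN2-xTB. The saddle point carries a bond order of 0.83 for C4-N3. The optimised structures have C4-N3 at 1.46 Å at the path's reactant end and C4-N3 at 1.52 Å at the transition state. The guess of 1.72 Å for C4-N3 proved 0.20 Å too long.

What about the other bond at the acetyl carbon? The saddle point shows O5-C4 measuring 1.92 Å at the saddle point and a bond order of 0.33 for O5-C4. Beside these stands O5-C4 at 1.37 Å at the product end.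

Where is the proton? On the side of O7 stand H5-O7 at 1.17 Å at the saddle and a bond order of 0.48 for H5-O7. On the side of O5 stands a bond order of 0.35 for O5-H5. The geometries give O5-H5 of length 1.00 Å at the reactant end of the path and O5-H5 at 1.24 Å in the transition state. The forecast of 1.20 Å for O5-H5 lay 0.04 Å too short. Electronic energies contain no zero-point energy, while a hydrogen moves in this step. At the end of this path the pyridine has left the carbon; a shallow tetrahedral adduct on the way is not ruled out at the reference level.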